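Two bonds to make in `C[C:1]#[N+:5][O-:7].COC[C:6]#[CH:2]>>COC[c:6]1[c:1](C)[n:5][o:7][cH:2]1`: C1-C6 and O7-C2, and nothing to break outright. The left partner is acetonitrile oxide, a three-atom chain C1, N5, O7 with a formal positive charge on N5 and a formal negative charge on O7. C1 carries a methyl group and is triple-bonded to N5, and N5 is singly bonded to O7. The right partner is methyl propargyl ether, a terminal alkyne with C6 triple-bonded to C2. C2 bears the terminal hydrogen; C6 bears a methoxymethyl group, its methylene joined directly to C6. The new bonds tie both ends of the chain to the alkyne carbons, and the product is a neutral five-membered ring of C1, N5, O7, C2 and C6. The drawn triple bonds C1-N5 and C6-C2 are now bonds of that ring.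

This reaction's class has a card (a summary in numbers, counted over reactions of one class), which rests on 47 reactions of our own computing; each is, as drawn, a 1,3-dipolar cycloaddition of a nitrile oxide to an alkyne; they all pair a nitrile oxide with a terminal alkyne; of each the card counts the path that bonds the substituted carbon of the alkyne to the carbon end of the dipole. Measured from the separated molecules, every barrier here is an electronic energy at ωB97M-V/def2-TZVP//B3LYP-D3(BJ)/def2-SVP in the gas phase. The card's median barrier is 14.2 kcal/mol, and eight of ten of its barriers lie between 10.7 kcal/mol and 16.7 kcal/mol. The card's test on itself: each member is left out in turn and given the median of the others; the mean absolute error is 1.9 kcal/mol, and 66% of the estimates lie within two kcal/mol. For this reaction the estimate, the median of the other members, is 14.4 kcal/mol. The barrier that the calculation finds for this reaction is 14.0 kcal/mol. Of the card's barriers eight in ten fill a range, and this one lies inside it. Estimate and calculation lie 0.4 kcal/mol apart, the estimate too high; on the mean the card errs by 1.9 kcal/mol, so this miss is the smaller. At the saddle point, C1-C6 measures 2.20 Å to 2.29 Å in eight of ten of the card's reactions, 2.25 Å by the card's estimate and 2.24 Å in the calculation; O7-C2 measures 2.26 Å to 2.39 Å in eight of ten of the card's reactions, 2.33 Å by the card's estimate and 2.27 Å in the calculation.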